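Which bonds have to be made and broken in `O[CH2:8][C:1]1([CH2:6][OH:5])CO1>>O/[CH:8]=[C:1]1/CO1.[H][H].[O:5]=[CH2:6]`, and how high is the barrier of this step?

The bonds that change in this step: a hydrogen-hydrogen bond forms, a carbon-carbon bond breaks, a carbon-hydrogen bond breaks, a hydrogen-oxygen bond breaks, a carbon-carbon single bond becomes a double bond and a carbon-oxygen single bond becomes a double bond; the members of its class, steps that start from one molecule, drawn from two public data sets and recomputed here, share this pattern. The class takes in which changing bonds share an atom and leaves out all else in a structure; in size the members go up to 8 non-hydrogen atoms.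

H5-H8 is the one bond to be made: H5 comes from the hydroxyl group on O5, and H8 comes from C8. The bonds to be broken are C8-H8, O5-H5 and C6-C1. The reactant `O[CH2:8][C:1]1([CH2:6][OH:5])CO1` is an oxirane, a three-membered ring of two carbons and one oxygen. C1 is the ring carbon that carries two hydroxymethyl groups, and the other ring carbon is a methylene. In one of these groups, C6 bears two hydrogens and O5, and O5 bears H5. In the other, C8 bears H8, a second hydrogen and a hydroxyl oxygen. At the saddle point the reacting atoms form a ring of six atoms: H8, C8, C1, C6, O5 and H5. Three molecules come out of the step. C1-C8 rises to a double bond, which gives `O/[CH:8]=[C:1]1/CO1`, an oxirane with an exocyclic double bond at C1, and C8 now bears the hydroxyl group and one hydrogen. O5-C6 rises to a double bond in formaldehyde, `[CH2:6]=[O:5]`, and H8 and H5 leave as dihydrogen, `[H][H]`.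

Geometries from B3LYP-D3(BJ)/def2-SVP; on them electronic energies in the gas phase, barriers from the minimum at the reactant end of the path. Between B3LYP/def2-SVP and B3LYP-D3(BJ)/def2-SVP this step's barrier moves by -0.3 kcal/mol: from 88.7 kcal/mol to 88.4 kcal/mol. In its class, 42 steps computed alike, the same change comes to -1.5 kcal/mol in the median and to between -1.9 kcal/mol and -1.1 kcal/mol in eight of ten: this step lies over the upper end of that span. What to allow for on a next step of this class computed alike: 0.4 kcal/mol around the barrier at B3LYP/def2-SVP with the class's median added, as in eight of ten or more of these steps. Left as it stands, this step's 88.7 kcal/mol at B3LYP/def2-SVP lies 0.3 kcal/mol from its barrier at B3LYP-D3(BJ)/def2-SVP; the sum with the median, 87.2 kcal/mol, is 1.2 kcal/mol off, outside the allowance; here the barrier at B3LYP/def2-SVP taken as it is lies nearer than the sum. The 42 steps counted include this step. With the geometries unchanged, a better level, ωB97M-V/def2-TZVP, gives this step a barrier of 98.0 kcal/mol.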